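The forecaster could see the two drawn structures, the list of bonds that change, and the boat shape of the six-membered array. It could see no energy, no length and no bond order. The reactant is `[CH2:5]=[C:6](C)[CH2:4][O:3][c:8]1cc[cH:11][cH:2][cH:9]1`, a phenyl ether whose oxygen O3 carries a methallyl group, and the product is `C=C(C)C[C@@H]1C=CC=CC1=O`, a cyclohexadienone with the same group now attached to a ring carbon.

What has to happen can be read from the drawings. O3-C4 breaks, and C9-C5 forms between the terminal alkene carbon and the ring carbon next to the one that bears oxygen. C8-O3 rises to a double bond, and so does C4-C6, while C6-C5 drops to a single bond. The six atoms O3, C4, C6, C5, C9 and C8 make up the ring of reacting atoms.

How high would the barrier be? The forecaster reasoned that the benzene ring must give up its special stabilization on the way to the dienone, and that this should push the barrier up. It thought that the methyl group on C6 would steady positive character in the allylic fragment and should bring the barrier down somewhat. The forecaster reasoned that the boat form should cost something extra through eclipsing and poorer overlap.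

How long would the two changing bonds be at the saddle point? The forecaster expected the carbon-oxygen bond to be stretched and the new carbon-carbon bond to be still long. It reasoned that the boat would hold the termini closer, so that the forming bond should be somewhat shortened.

Where on the path would the saddle point lie? The forecaster thought that the less stable product should displace it toward the product side, while the open geometry should pull the other way. Weighing the two, the forecaster guessed a central transition state.

Now the geometry. The calculation gives a saddle point with a single imaginary frequency of 363i cm-1, and the path runs in one stage. The distances there come out as 2.26 Å for C9-C5 and 2.19 Å for O3-C4 at the transition state. For reference, the calculation puts O3-C4 at 1.42 Å at the reactant end of the path and C9-C5 at 1.57 Å at the product end of the path.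

How far has each bond changed? A word on terms: bond orders are Wiberg bond orders in the IAO basis and charges are IAO charges, at B3LYP-D3(BJ)/def2-SVP. The calculation finds a C9-C5 bond order of 0.35 at the transition state and an O3-C4 bond order of 0.25. In terms of progress, C9-C5 has covered 38% of the way to its product bond order, whereas O3-C4 has covered 73% of the way to its product bond order. As for the two bonds side by side, at the transition state, C9-C5 is less advanced than O3-C4. By the calculation, on average the two forming and breaking bonds stand at 55% of their change in bond order at the transition state.

What do the charges show? On the oxygen the calculation finds O3 with a charge of -0.33 e at the reactant end of the path and O3 with a charge of -0.46 e at the transition state.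

Then the energies. By convention, energies are given in electronic energy at ωB97M-V/def2-TZVP//B3LYP-D3(BJ)/def2-SVP in the gas phase, unless something else is named, and a barrier is counted from the reactant at its lowest located minimum. The transition state computed for this step is a boat. The calculation gives a 46.1 kcal/mol barrier in electronic energy above the reactant at its lowest located minimum at ωB97M-V/def2-TZVP//B3LYP-D3(BJ)/def2-SVP in the gas phase. The step as a whole comes with a reaction energy of 9.5 kcal/mol in electronic energy between the separate, relaxed molecules of the two sides at ωB97M-V/def2-TZVP//B3LYP-D3(BJ)/def2-SVP in the gas phase. How much hangs on the functional? In the calculation, the same saddle point gives a barrier in electronic energy above the reactant at its lowest located minimum in the gas phase of 38.9 kcal/mol at B3LYP-D3(BJ)/def2-SVP, 49.9 kcal/mol at M06-2X/def2-SVP, 40.9 kcal/mol at PBE0-D3(BJ)/def2-TZVP, 47.5 kcal/mol at ωB97X-D/def2-SVP and 46.1 kcal/mol at ωB97M-V/def2-TZVP. For a surrounding medium, the calculation finds that going from the gas phase to a conductor-like polarizable continuum model of toluene at B3LYP-D3(BJ)/def2-SVP, in electronic energy, lowers the barrier by 1.1 kcal/mol.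

The guesses can now be taken one at a time. On the forming bond: the blind forecast of 2.25 Å for C9-C5 at the transition state came out 0.01 Å too short, which counts as a hit. On the breaking bond: the forecast of 2.05 Å for O3-C4 came out 0.14 Å too short, which counts as a hit. On the place of the saddle point along the path: the blind forecast that the transition state would be central holds: the transition state is central. On the height of the climb: the blind forecast of 36.0 kcal/mol for the barrier in electronic energy above the reactant at its lowest located minimum at ωB97M-V/def2-TZVP//B3LYP-D3(BJ)/def2-SVP in the gas phase came out 10.1 kcal/mol too low.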